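As drawn, the diazo compound `CC(=O)[CH:6]=[N+:7]=[N-:1]` carries an acetyl group and one hydrogen on C6, which is bonded to the central nitrogen N7, and it ends in the terminal nitrogen N1. The alkene `CC[C:8](C)=[CH2:2]` has a bare methylene end at C2, while C8 bears a methyl and an ethyl group. Two new bonds must join these molecules, one from C6 and one from N1, and each alkene carbon can take either of them. That is the first fork. In all four paths C6-N7 drops to a single bond, and C2-C8 drops to a single bond. Each product is a five-membered ring that holds a nitrogen-nitrogen double bond.

On path 2, C6-C2 forms and N1-C8 forms, as in `CC(=O)[CH:6]=[N+:7]=[N-:1].CC[C:8](C)=[CH2:2]>>CC[C@:8]1(C)[N:1]=[N:7][C@@H:6](C(C)=O)[CH2:2]1`. Path 1 makes the same two bonds. Path 2 leads to `CC[C@@:8]1(C)[CH2:2][C@H:6](C(C)=O)[N:7]=[N:1]1` and path 1 leads to `CC[C@:8]1(C)[CH2:2][C@H:6](C(C)=O)[N:7]=[N:1]1`, two products drawn with opposite configurations at C8. On path 3 the partners meet the other way round: C6-C8 forms and N1-C2 forms, as in `CC(=O)[CH:6]=[N+:7]=[N-:1].CC[C:8](C)=[CH2:2]>>CC[C@:8]1(C)[C@@H:6](C(C)=O)[N:7]=[N:1][CH2:2]1`. Path 4 makes those same two bonds. Path 3 leads to `CC[C@@:8]1(C)[CH2:2][N:1]=[N:7][C@@H:6]1C(C)=O` and path 4 leads to `CC[C@:8]1(C)[CH2:2][N:1]=[N:7][C@@H:6]1C(C)=O`, again a pair drawn with opposite configurations at C8.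

The forecaster reasoned that regiochemistry would decide the main split. It reasoned that C6 would be the nucleophilic end of the dipole. The forecaster thought that C2 would be the most accessible and most receptive position of the alkene, but was probably mistaken on the second count, as the alkyl groups on C8 make C2 the more electron-rich end. Taking C2 as the receptive end, it argued that joining C6 to C2 and N1 to C8 would match electronic preference with ease of approach. The forecaster expected that paths 3 and 4 would lie above paths 1 and 2, with a quaternary carbon-carbon bond to build at C8. Within each pair the forecaster judged ethyl to be the larger group on C8. It reasoned that the acetyl group would do better trans to the ethyl group than cis to it. The forecaster expected that path 2 and path 3 would have the trans arrangement and that path 1 and path 4 would have the cis arrangement. The barriers would then rise from path 2 through path 1 and path 3 to path 4.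

The level is ωB97M-V/def2-TZVP//B3LYP-D3(BJ)/def2-SVP in the gas phase and the energies are given in electronic energy, unless something else is named; a barrier is counted from the separated molecules. The blind forecast that the barriers would rise in the order path 2, path 1, path 3 and path 4 holds as far as the calculation tells them apart: in rising order of the barrier in electronic energy above the separated molecules at ωB97M-V/def2-TZVP//B3LYP-D3(BJ)/def2-SVP in the gas phase: path 1, 20.1 kcal/mol, and path 2, 20.1 kcal/mol, about the same; path 3, 21.9 kcal/mol, and path 4, 22.0 kcal/mol, about the same.

For the two paths that make C6-C2 and N1-C8, the barrier in electronic energy above the separated molecules at ωB97M-V/def2-TZVP//B3LYP-D3(BJ)/def2-SVP in the gas phase of path 1 and that of path 2 lie 0.0 kcal/mol apart, which counts as about the same. Path 1 and path 2 lie too close to name a winner. Across the fork, the barrier in electronic energy above the separated molecules at ωB97M-V/def2-TZVP//B3LYP-D3(BJ)/def2-SVP in the gas phase of path 1 lies 1.8 kcal/mol below that of path 3. Path 4 enters the same comparison: the barrier in electronic energy above the separated molecules at ωB97M-V/def2-TZVP//B3LYP-D3(BJ)/def2-SVP in the gas phase of path 1 lies 1.9 kcal/mol below that of path 4. For the series as a whole, the calculation finds a range of 1.9 kcal/mol between the lowest and the highest value of the barrier in electronic energy above the separated molecules at ωB97M-V/def2-TZVP//B3LYP-D3(BJ)/def2-SVP in the gas phase in the series.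

What do the four transition states look like? Each has the reacting atoms in a ring of five atoms and has the acetyl carbonyl group s-trans to the reacting C6-N7 double bond. Bond orders are Wiberg bond orders in the IAO basis and charges are IAO charges, at B3LYP-D3(BJ)/def2-SVP. In the calculation, the transition state is early in all four paths.

Path 2 shows a synchronicity of 0.95 at the transition state of path 2. There, the two forming bonds have made 35% of their change in bond order on average at the transition state of path 2. At the transition state of path 2, C6-C2 and N1-C8 are about equally far along. Path 1 shows a synchronicity of 0.95 at the transition state of path 1. There, the two forming bonds have made 35% of their change in bond order on average at the transition state of path 1. At the transition state of path 1, C6-C2 and N1-C8 are about equally far along. Path 3 shows a synchronicity of 0.95 at the transition state of path 3. There, the two forming bonds have made 37% of their change in bond order on average at the transition state of path 3. N1-C2 and C6-C8 are about equally far along at the transition state of path 3. Path 4 shows a synchronicity of 0.96 at the transition state of path 4. There, the two forming bonds have made 38% of their change in bond order on average at the transition state of path 4. N1-C2 and C6-C8 are about equally far along at the transition state of path 4.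

The charges on C6, N1 and C2 can be set side by side in the same way. Path 2 has a charge of -0.16 e on C6 at the transition state of path 2, a charge of -0.09 e on N1 and a charge of -0.30 e on C2. Path 1 has a charge of -0.16 e on C6 at the transition state of path 1, a charge of -0.09 e on N1 and a charge of -0.30 e on C2. Path 3 has a charge of -0.18 e on C6 at the transition state of path 3, a charge of -0.07 e on N1 and a charge of -0.30 e on C2. Path 4 has a charge of -0.18 e on C6 at the transition state of path 4, a charge of -0.07 e on N1 and a charge of -0.30 e on C2.

Now the products. The calculation orders the four sides as follows, in rising order of the reaction energy in electronic energy between the separate, relaxed molecules of the two sides at ωB97M-V/def2-TZVP//B3LYP-D3(BJ)/def2-SVP in the gas phase: path 1, -34.8 kcal/mol, and path 2, -34.5 kcal/mol, about the same; path 4, -30.4 kcal/mol, and path 3, -30.0 kcal/mol, about the same. Does the reaction energy go along with the barrier here?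

Among the four paths, in every pair that differs in both, the lower barrier in electronic energy above the separated molecules at ωB97M-V/def2-TZVP//B3LYP-D3(BJ)/def2-SVP in the gas phase goes with the lower reaction energy between the separate, relaxed molecules of the two sides.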